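Start with the bonds to be made and broken, which the atom labels in this drawing name: `CC(C)[C:7]([C-:4](C#N)[N+:3](C)=[CH2:6])=[O:8]>>CC(C)[C:7]1=[C:4](C#N)[N:3](C)[CH2:6][O:8]1`. As drawn, from left to right, this step is a ring closure of an acyl azomethine ylide to a 4-oxazoline. The one new bond to make is C6-O8, from the carbonyl oxygen O8 to the methylene carbon C6. The other changes are shifts of bond order within the chain, and no atom leaves the molecule. N3-C6 drops to a single bond, C7-O8 drops to a single bond, and C4-C7 rises to a double bond. In the reactant, N3 carries the formal positive charge and a methyl group, and it is joined to C4. C4 carries the formal negative charge and a cyano group. C7 is the carbonyl carbon, bonded to C4 and to an isopropyl group. C6 is a methylene end, bonded to N3 alone. The product carries no formal charges, and its five-membered ring holds O8, C6, N3, C4 and C7. Each barrier stands above the reactant at its lowest located minimum; every structure stays as optimised in the gas phase; a solvent model changes the energy alone; barriers are told in electronic energy, at B3LYP-D3(BJ)/def2-SVP. From the gas phase to a conductor-like polarizable continuum model of toluene this step's barrier goes from 10.6 kcal/mol to 10.9 kcal/mol: a change of +0.3 kcal/mol. With 43 steps of this class counted, the median shift of the barrier is +0.6 kcal/mol; eight of ten lie between +0.2 kcal/mol and +1.0 kcal/mol; this step belongs to those counted and lies within that span. When a further step of the class is taken up, add 0.6 kcal/mol to its barrier in the gas phase to estimate the one in the conductor-like model of toluene; that estimate has a margin of 0.4 kcal/mol, the span's greatest distance from the median; such a margin leaves the continuum model's own error aside; at 0.4 kcal/mol the margin is over half of the median's 0.6 kcal/mol: the rule says which way the barrier shifts rather than how far. Taking this step as the case, 10.6 kcal/mol plus 0.6 kcal/mol is 11.2 kcal/mol; computed in the conductor-like model of toluene, the barrier is 10.9 kcal/mol, a distance of 0.3 kcal/mol, inside the margin; the barrier in the gas phase, left as it is, lies just as far from the value computed in the conductor-like model of toluene, 0.3 kcal/mol.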